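`C[C:5](=[CH2:2])[C-:4](c1cccc([N+](=O)[O-])c1)[N+:8](C)=[CH2:9]`

A: One group changes between the two structures: C4 bears a 3-nitrophenyl group in `C[C:5](=[CH2:2])[C-:4](c1cccc([N+](=O)[O-])c1)[N+:8](C)=[CH2:9]` and a propyl group in `CCC[C-:4]([C:5](C)=[CH2:2])[N+:8](C)=[CH2:9]`. Everything else is identical.

B: Where does C4 stand relative to the reacting atoms?

A: Write out the step for the 3-nitrophenyl member: `C[C:5](=[CH2:2])[C-:4](c1cccc([N+](=O)[O-])c1)[N+:8](C)=[CH2:9]>>C[C:5]1=[C:4](c2cccc([N+](=O)[O-])c2)[N:8](C)[CH2:9][CH2:2]1`. C9-C2 forms and closes the ring. The product holds a five-membered ring. C4 is at neither end of the new bond. It is bonded to C5, which holds C2, and to N8, which holds C9. Each end of the new bond lies two bonds from C4. C4-C5 rises to a double bond. N8-C9 drops to a single bond, and C5-C2 drops to a single bond.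

B: Then the questions are open. Does the barrier change when propyl replaces 3-nitrophenyl? How far has the new bond come at each transition state? Which reacting atom differs in charge, if any?

A: The barrier comes up front. For the energies, the level is ωB97M-V/def2-TZVP//B3LYP-D3(BJ)/def2-SVP in the gas phase, the energies are given in electronic energy and a barrier is counted from the reactant at its lowest located minimum, unless something else is named. The calculation finds that from the propyl member to the 3-nitrophenyl member the barrier in electronic energy above the reactant at its lowest located minimum at ωB97M-V/def2-TZVP//B3LYP-D3(BJ)/def2-SVP in the gas phase goes up by 2.8 kcal/mol, from 8.2 kcal/mol to 11.0 kcal/mol.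

B: And with the energies taken at the level of the geometries?

A: There, the barrier in electronic energy above the reactant at its lowest located minimum at B3LYP-D3(BJ)/def2-SVP in the gas phase for the propyl member, 8.8 kcal/mol, is lower than that for the 3-nitrophenyl member, 11.7 kcal/mol.

B: Now the transition states. Start with C9-C2, the one bond that forms, and the atoms at its ends.

A: On the scheme, charges are IAO charges and bond orders are Wiberg bond orders in the IAO basis, at B3LYP-D3(BJ)/def2-SVP. The transition state is early in both members. Side by side, the two members are about the same in the share of its change in bond order that C9-C2 has made and the charge on C2, all at the transition state.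

B: That covers C2 and the new bond. Where does each member finish, with the ring closed?

A: As computed, the reaction energy in electronic energy between the reactant and the product, each at its lowest located minimum at ωB97M-V/def2-TZVP//B3LYP-D3(BJ)/def2-SVP in the gas phase for the 3-nitrophenyl member, -49.8 kcal/mol, is higher than that for the propyl member, -51.8 kcal/mol.

B: Back to the transition state and the other end of the new bond. C9 is the carbon attached to N8, and N8 is attached to C4. Which charge does C9 carry in each member?

A: In the optimised structures, the charge on C9 at the transition state of the propyl member, -0.27 e, is more negative than that at the transition state of the 3-nitrophenyl member, -0.23 e.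

B: Does the charge on C9 go along with the barrier here?

A: In this pair the lower barrier in electronic energy above the reactant at its lowest located minimum at ωB97M-V/def2-TZVP//B3LYP-D3(BJ)/def2-SVP in the gas phase goes with the more negative charge on C9 at the transition state.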